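Here on the board is our step: `[CH:4]#[N+:8][NH-:5].COc1ccccc1C[C:7]#[CH:6]>>COc1ccccc1C[c:7]1[nH:5][n:8][cH:4][cH:6]1`. Two bonds have to be made, C4-C6 and N5-C7, and the drawing marks none for breaking. C4-N8 and C6-C7 are triple bonds on the left, and on the right both stand inside the new ring, which has five atoms: C4, N8, N5, C7 and C6. C7 carries the methylene group that leads to the benzene ring with its methoxy group, and C6 carries a hydrogen.

The step drawn here, read from left to right, is a 1,3-dipolar cycloaddition of a nitrile imine to an alkyne.

At the saddle point the reacting atoms form a ring of five atoms. That saddle point and the minima on both sides are optimised at B3LYP-D3(BJ)/def2-SVP, and each other level we take up today is a single point on those geometries. So we have open questions. How high is the barrier at the geometry's own level? How far does that number differ from level to level? And what does each level give for the reaction energy?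

Unless the sentence names something else, read every energy as electronic energy at B3LYP-D3(BJ)/def2-SVP in the gas phase and every barrier as measured from the separated molecules. For the geometry's own level, the calculation yields a barrier that comes to 4.8 kcal/mol above the separated molecules, in electronic energy at B3LYP-D3(BJ)/def2-SVP in the gas phase. Beside it on the board we write a -113.0 kcal/mol reaction energy between the separate, relaxed molecules of the two sides, in electronic energy at B3LYP-D3(BJ)/def2-SVP in the gas phase.

Next comes B3LYP-D3(BJ)/6-31G(d). The single point there yields a barrier that comes to 3.5 kcal/mol above the separated molecules, in electronic energy at B3LYP-D3(BJ)/6-31G(d)//B3LYP-D3(BJ)/def2-SVP in the gas phase. For the two sides of the step we note a -113.8 kcal/mol reaction energy between the separate, relaxed molecules of the two sides, in electronic energy at B3LYP-D3(BJ)/6-31G(d)//B3LYP-D3(BJ)/def2-SVP in the gas phase. With B3LYP-D3(BJ)/def2-SVP as the reference, B3LYP-D3(BJ)/6-31G(d)//B3LYP-D3(BJ)/def2-SVP gives a barrier, counted from the separated molecules, that is 1.3 kcal/mol lower, in electronic energy in the gas phase.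

Now we write up B3LYP/def2-SVP. On the same structures the calculation arrives at a barrier that comes to 10.9 kcal/mol above the separated molecules, in electronic energy at B3LYP/def2-SVP//B3LYP-D3(BJ)/def2-SVP in the gas phase. The second entry in that row is a -107.1 kcal/mol reaction energy between the separate, relaxed molecules of the two sides, in electronic energy at B3LYP/def2-SVP//B3LYP-D3(BJ)/def2-SVP in the gas phase. With B3LYP-D3(BJ)/def2-SVP as the reference, B3LYP/def2-SVP//B3LYP-D3(BJ)/def2-SVP gives a barrier, counted from the separated molecules, that is 6.1 kcal/mol higher, in electronic energy in the gas phase.

The row for B3LYP/6-31G(d) goes underneath. Its first entry is a barrier that comes to 9.6 kcal/mol above the separated molecules, in electronic energy at B3LYP/6-31G(d)//B3LYP-D3(BJ)/def2-SVP in the gas phase. Its second entry is a -108.0 kcal/mol reaction energy between the separate, relaxed molecules of the two sides, in electronic energy at B3LYP/6-31G(d)//B3LYP-D3(BJ)/def2-SVP in the gas phase. With B3LYP-D3(BJ)/def2-SVP as the reference, B3LYP/6-31G(d)//B3LYP-D3(BJ)/def2-SVP gives a barrier, counted from the separated molecules, that is 4.8 kcal/mol higher, in electronic energy in the gas phase.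

We turn to the last two rows, and M06-2X/6-31G(d) is the first of them. Here the calculation arrives at a barrier that comes to 6.3 kcal/mol above the separated molecules, in electronic energy at M06-2X/6-31G(d)//B3LYP-D3(BJ)/def2-SVP in the gas phase. We add a -118.4 kcal/mol reaction energy between the separate, relaxed molecules of the two sides, in electronic energy at M06-2X/6-31G(d)//B3LYP-D3(BJ)/def2-SVP in the gas phase. With B3LYP-D3(BJ)/def2-SVP as the reference, M06-2X/6-31G(d)//B3LYP-D3(BJ)/def2-SVP gives a barrier, counted from the separated molecules, that is 1.5 kcal/mol higher, in electronic energy in the gas phase.

That leaves M06-2X/6-311+G(d,p). Its row opens with a barrier that comes to 7.7 kcal/mol above the separated molecules, in electronic energy at M06-2X/6-311+G(d,p)//B3LYP-D3(BJ)/def2-SVP in the gas phase. Then we enter a -112.2 kcal/mol reaction energy between the separate, relaxed molecules of the two sides, in electronic energy at M06-2X/6-311+G(d,p)//B3LYP-D3(BJ)/def2-SVP in the gas phase. With B3LYP-D3(BJ)/def2-SVP as the reference, M06-2X/6-311+G(d,p)//B3LYP-D3(BJ)/def2-SVP gives a barrier, counted from the separated molecules, that is 2.9 kcal/mol higher, in electronic energy in the gas phase.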